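Bonds to track in `N#Cc1ccc([N:6]2[CH2:7][C:3]2(C#N)C#N)cc1>>N#Cc1ccc([N+:6](=[CH2:7])[C-:3](C#N)C#N)cc1`: C3-C7 and N6-C7. The step drawn here, read from left to right, is a ring opening of an aziridine to an azomethine ylide. Bookkeeping: one molecule on the left, one on the right, the same atoms on both sides, net charge zero on both, nothing comes in and nothing leaves. The reactant has a ring of three atoms: N6, C3 and C7. N6 is the ring nitrogen. Beyond its two ring bonds it carries a benzene ring, and that benzene ring has a cyano group para to N6. C3 is the ring carbon with no hydrogen: apart from N6 and C7 it holds two cyano groups, both on this one atom. C7 is the methylene carbon of the ring, with two hydrogens and its bonds to N6 and C3. Worth noting: the ring has three edges, two of them run to N6, and the third joins the two carbons. That third edge is C3-C7, and C3-C7 breaks. It is the one bond lost in this step, and no new bond forms between atoms that were apart. N6 keeps both of its links, to C3 and to C7. The benzene ring with its cyano group stands unchanged on both sides, and so do the two cyano groups on C3. In the product the ring is open: C7, N6 and C3 form a chain. N6-C7 rises to a double bond, and C7 is now a methylene end. N6 bears a formal plus charge, and C3 bears a formal minus charge next to its two cyano groups. Barriers from the reactant at its lowest located minimum, in electronic energy, in the gas phase, on geometries optimised at B3LYP-D3(BJ)/def2-SVP. From B3LYP-D3(BJ)/def2-SVP to B3LYP-D3(BJ)/def2-TZVP this step's barrier goes from 25.1 kcal/mol to 25.6 kcal/mol: by +0.5 kcal/mol. The 57 steps of its class computed alike show +0.6 kcal/mol in the median for that change, eight of ten between 0.0 kcal/mol and +0.6 kcal/mol: this step lies inside that span. The barrier at B3LYP-D3(BJ)/def2-SVP with the class's median added came within 0.6 kcal/mol of the barrier at B3LYP-D3(BJ)/def2-TZVP in eight of ten or more of these steps: allow for as much on a next step of the class. Tried on this step: 25.7 kcal/mol expected, 25.6 kcal/mol found at B3LYP-D3(BJ)/def2-TZVP: off by 0.1 kcal/mol, inside the allowance. B3LYP-D3(BJ)/def2-TZVP puts this step's barrier too low: on the same geometries ωB97M-V/def2-TZVP gives 33.5 kcal/mol.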